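How far along its path does the saddle point of this step lie, and where does that place stand among the steps of its class? We begin at the reactant end of the path, before any bond has started to change. The reaction as drawn is `C=C(C)[C:9]1=[CH:4][CH:7]=[CH:5]C[CH2:8]1>>C=C(C)[C:9]1=[CH:8]C[CH2:5][CH:7]=[CH:4]1`. As drawn, from left to right, this step is a [1,5]-sigmatropic hydrogen shift.

The reactant, `C=C(C)[C:9]1=[CH:4][CH:7]=[CH:5]C[CH2:8]1`, is a ring of six carbon atoms. Going round it from C9, one meets C4, C7, C5, an unlabelled methylene carbon and C8, and C8 is bonded to C9 again. The ring holds two double bonds as drawn, C9-C4 and C7-C5, and the single bond C4-C7 joins them. C8 is a methylene carbon that carries H8 and one other hydrogen. C4, C7 and C5 each carry one hydrogen. C9 carries no hydrogen; it bears the isopropenyl group, whose central carbon holds a methyl group and a double bond to a terminal methylene. That group is the only substituent on the ring. C8 stands directly next to the substituted carbon C9, and C5 stands at the other end of the chain C8, C9, C4, C7, C5. Both of these end atoms are bonded to the unlabelled methylene carbon, whose own bonds are the same in both structures as drawn.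

The account of the step is short. H8 leaves C8 and arrives at C5, passing along that chain of five carbon atoms. H8-C8 breaks. H8-C5 forms. In the same step, C8-C9 rises to a double bond, and C4-C7 rises to a double bond. C9-C4 drops to a single bond, and C7-C5 drops to a single bond.

The product, `C=C(C)[C:9]1=[CH:8]C[CH2:5][CH:7]=[CH:4]1`, is again a ring of six carbon atoms. Its C8 carries one hydrogen, and its C5 is a methylene carbon holding the former H8 and one other hydrogen, bonded to the unlabelled methylene carbon. The isopropenyl group stays on C9. In the reactant, its double bond and the two ring double bonds make one unbranched conjugated run; in the product, that run branches at C9.

Counted from the minimum at the reactant end of the path, the energies are electronic, at B3LYP-D3(BJ)/def2-SVP in the gas phase; how far a bond has come is measured by the share made of its change in Wiberg bond order from end to end of the path. 45.6 kcal/mol up to the saddle point, +4.2 kcal/mol from end to end of the path. The saddle point in numbers: H8-C5 1.50 Å (bond order 0.45) and H8-C8 1.52 Å (bond order 0.43). At the saddle point the two forming and breaking bonds have come 51% of their way on the mean; its class, 508 steps computed alike, has a median of 49%, with eight of ten from 47% to 51%: this step lies at the upper edge of that span, within a point of its end. Up to a reaction energy of -3.4 kcal/mol, their median, these steps make up the half with the lower reaction energies, with saddle points at a median of 49%; the other half at 50%: within a point of each other: in this class the two halves do not part; this step is of the half with the higher reaction energies. Beside two other classes computed alike, from the most downhill on, each with its median reaction energy and the median of how far the bonds have come at its saddle points: 233 steps of the kind a 1,3-dipolar cycloaddition of a diazo compound to an alkyne: -44.0 kcal/mol, 27%; 120 steps of the kind a propargyl Claisen-type [3,3]-sigmatropic rearrangement to an allene: -24.9 kcal/mol, 38%; this step's own class, 508 steps: -3.4 kcal/mol, 49%. On a next step of this step's class allow for 2 points to either side of the class's median: eight of ten or more of its steps lie within that.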